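`C[CH:4]=[N+:8]=[N-:3].C[C:1]#[C:5]CO>>C[C@@H:4]1[N:8]=[N:3][C:5](CO)=[C:1]1C`

`C[CH:4]=[N+:8]=[N-:3].C[C:1]#[C:5]C(F)(F)F>>C[C@H:4]1[N:8]=[N:3][C:5](C(F)(F)F)=[C:1]1C`

Read from left to right, both reactions drawn here are of one class: each is a 1,3-dipolar cycloaddition of a diazo compound to an alkyne.

The hydroxymethyl member and the trifluoromethyl member start from the same diazo compound, diazoethane. Its carbon, C4, carries a methyl group and a hydrogen and is joined to the central nitrogen N8, which is joined in turn to the terminal nitrogen N3. The partner in each reaction is an alkyne with its triple bond between C1 and C5 and a methyl group on C1. Two bonds form in each reaction: C4-C1 and N3-C5. C4-N8 drops to a single bond. C1-C5 drops to a double bond. No atom leaves, and each reaction joins its two molecules into one. The one thing changed is the group on C5. In the hydroxymethyl member it is a methylene carbon bearing a hydroxyl group; in the trifluoromethyl member it is a carbon bearing three fluorines. This group sits directly on a reacting atom, C5, which takes the new bond to N3. Each product is a five-membered ring of C4, N8, N3, C5 and C1. The ring has a nitrogen-nitrogen double bond and a carbon-carbon double bond. C4 is its one saturated atom, still carrying its methyl group and hydrogen, and the changed group stays on C5, between N3 and C1.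

Either member's barrier starts from the separated molecules; both kinds of energy rest on the geometries computed at B3LYP-D3(BJ)/def2-SVP, and the harmonic frequencies are computed there too; two barriers that lie 1.0 kcal/mol or less apart count as too close to call; the level and the medium stay the same throughout: B3LYP-D3(BJ)/def2-SVP, in the gas phase; a free energy here means 298.15 K and an ideal gas at 1 atm for every molecule; two freely moving molecules have become one body at the saddle point, which trades translation and rotation for vibration, and the free energy counts this trade where the electronic energy does not.

In electronic energy one finds a barrier of 11.3 kcal/mol for the hydroxymethyl member and of 9.8 kcal/mol for the trifluoromethyl member; between the two lies a gap of 1.5 kcal/mol, the trifluoromethyl member being the lower.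

The barriers in free energy are 26.5 kcal/mol for the hydroxymethyl member and 23.2 kcal/mol for the trifluoromethyl member; the gap is 3.3 kcal/mol, and the lower barrier is the trifluoromethyl member's.

The barriers move by +15.2 kcal/mol for the hydroxymethyl member and by +13.4 kcal/mol for the trifluoromethyl member between electronic energy and free energy; with its sign, as the trifluoromethyl member's barrier less the hydroxymethyl member's, the gap reads -1.5 kcal/mol and then -3.3 kcal/mol: a move of 1.8 kcal/mol.

Over 327 counted pairs, made of 313 reactions of this class, 12.8 kcal/mol is the median size of a barrier's move and 0.6 kcal/mol that of a gap's; eight of ten gaps move by 1.1 kcal/mol or less; the order that is called in electronic energy, in 226 pairs, stands in free energy in 196, is turned round in none and is too close to call in 30; this pair is one of those counted.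

With a further pair of the class in view, the gap in free energy is estimated as the gap in electronic energy, plus or minus 1.1 kcal/mol in eight cases of ten; a barrier by itself moves by 12.8 kcal/mol in the median, at least twice as far as a gap (0.6 kcal/mol); these numbers are on the change of the kind of energy alone, not on how true the harmonic treatment is.

Worked on this pair: a move of 1.8 kcal/mol, beyond the 1.1 kcal/mol that eight of ten keep; the trifluoromethyl member has the lower barrier in electronic energy and in free energy alike: the order holds.

How often such an estimate holds was counted on some computed cases of the class; for further cases it may hold less often.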